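What does the barrier of this step come to in two kinds of calculation, and what do I allow for on a next step of its class?

Start with the groups on the reacting atoms, which the drawing gives directly: `COC[CH:2]=[CH2:7].N#Cc1cccc([C:6](=[O:8])[O:3][OH:5])c1>>COC[C@@H:2]1[CH2:7][O:5]1.N#Cc1cccc([C:6]([OH:8])=[O:3])c1`.

The step drawn here, read from left to right, is an epoxidation of an alkene by a peracid (the Prilezhaev reaction).

In the alkene, C2 and C7 share the double bond. C7 is a terminal methylene end, bearing two hydrogens. C2 bears one hydrogen and a methylene group that leads on to an ether oxygen and a methyl group, so the ether oxygen stands two bonds from C2.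

The other molecule is the peracid. Its benzene ring carries a cyano group and, meta to it, the peracid group, whose carbon is C6. C6 is double-bonded to O8 and single-bonded to O3. O3 is joined to O5, and O5 bears H5, so the chain runs from C6 through O3 and O5 to H5.

Now read across the arrow. O5 passes to the alkene, where C7-O5 forms and C2-O5 forms, and C7-C2 drops to a single bond. On the peracid side, O5-O3 breaks and O5-H5 breaks. H5 passes to the other oxygen on C6, where H5-O8 forms. C6-O8 drops to a single bond, and O3-C6 rises to a double bond.

New in the products are a three-membered ring of C2, C7 and O5, with the ether side chain on C2, and a carboxylic acid group on the benzene ring, with O3 as its carbonyl oxygen and O8 carrying the former H5.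

The geometries come from B3LYP-D3(BJ)/def2-SVP; the barriers, electronic energies in the gas phase, count from the separated molecules.

From B3LYP-D3(BJ)/def2-SVP to B3LYP-D3(BJ)/def2-TZVP this step's barrier goes from 10.1 kcal/mol to 12.1 kcal/mol: by +2.0 kcal/mol.

Eight of ten of the 149 steps of its class computed alike show a move between +0.8 kcal/mol and +3.1 kcal/mol, with a median of +1.9 kcal/mol: this step lies inside that span.

A next step of this class computed alike: its barrier at B3LYP-D3(BJ)/def2-SVP plus the class's median, give or take 1.2 kcal/mol, is what to expect at B3LYP-D3(BJ)/def2-TZVP: it held in eight of ten or more of these steps.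

Tried on this step: 12.0 kcal/mol expected, 12.1 kcal/mol found at B3LYP-D3(BJ)/def2-TZVP: off by 0.1 kcal/mol, inside the allowance.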